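The bonds to be made and broken are named by the labels of `c1ccc(/[CH:5]=[CH:2]\[CH2:7][N:6]=[N+:3]=[N-:8])nc1>>c1ccc([C@@H:5]([N:8]=[N+:3]=[N-:6])[CH:2]=[CH2:7])nc1`: N8-C5 forms and N6-C7 breaks. Neither of them can be judged alone, so the drawing has to be read atom by atom. In the reactant, N6 is attached to C7, and the chain N6, N3, N8 ends in N8, which has no bond to carbon. C7 bears C2, and C2 is double-bonded to C5, which carries the pyridine ring at the ring carbon next to the ring nitrogen. In the product, N8 sits on C5 and N6 is the free end of the chain. C7-C2 rises to a double bond, and C2-C5 drops to a single bond.

As drawn, from left to right, this step is a [3,3]-sigmatropic shift of an allylic azide (Winstein rearrangement).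

What has to be known about this step? How high does its saddle point stand above the reactant? Does that height stay put when the method changes? Does it stay put when the molecule has surroundings? And where does the step end? None of this can be read off the drawing, and a height means nothing until its terms are stated. So, the terms: what follows is electronic energy at ωB97M-V/def2-TZVP on geometries from B3LYP-D3(BJ)/def2-SVP in the gas phase wherever nothing else is named, with each barrier counted from the reactant at its lowest located minimum.

The calculation gives this step a 28.4 kcal/mol barrier at ωB97M-V/def2-TZVP//B3LYP-D3(BJ)/def2-SVP in the gas phase, in electronic energy, above the reactant at its lowest located minimum. How much of that height belongs to the choice of method? The barrier in electronic energy above the reactant at its lowest located minimum in the gas phase, always with the saddle point and the minima on both sides as optimised at B3LYP-D3(BJ)/def2-SVP, comes to 26.5 kcal/mol at B3LYP-D3(BJ)/def2-SVP, 24.0 kcal/mol at B3LYP-D3(BJ)/def2-TZVP, 33.0 kcal/mol at ωB97X-D/def2-SVP and 28.4 kcal/mol at ωB97M-V/def2-TZVP.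

Two of those figures can be read directly against the level that supplied the geometries. With B3LYP-D3(BJ)/def2-SVP as the reference, B3LYP-D3(BJ)/def2-TZVP//B3LYP-D3(BJ)/def2-SVP gives a barrier, counted from the reactant at its lowest located minimum, that is 2.5 kcal/mol lower, in electronic energy in the gas phase. With B3LYP-D3(BJ)/def2-SVP as the reference, ωB97X-D/def2-SVP//B3LYP-D3(BJ)/def2-SVP gives a barrier, counted from the reactant at its lowest located minimum, that is 6.5 kcal/mol higher, in electronic energy in the gas phase.

The surroundings come next, and the test uses two solvents, each under two continuum models. The barrier, counted from the reactant at its lowest located minimum, falls by 1.8 kcal/mol on the way from the gas phase into a conductor-like polarizable continuum model of acetonitrile, at B3LYP-D3(BJ)/def2-SVP, in electronic energy. The second model of that solvent gives its own figure: the barrier, counted from the reactant at its lowest located minimum, falls by 1.4 kcal/mol on the way from the gas phase into the SMD (solvation model based on density) continuum model of acetonitrile, at B3LYP-D3(BJ)/def2-SVP, in electronic energy. For the other solvent, the barrier, counted from the reactant at its lowest located minimum, moves by 0.9 kcal/mol, which counts as about the same, on the way from the gas phase into a conductor-like polarizable continuum model of toluene, at B3LYP-D3(BJ)/def2-SVP, in electronic energy. Its second model completes the test: the barrier, counted from the reactant at its lowest located minimum, moves by 0.2 kcal/mol, which counts as about the same, on the way from the gas phase into the SMD (solvation model based on density) continuum model of toluene, at B3LYP-D3(BJ)/def2-SVP, in electronic energy.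

That leaves the question of where the step leads. The step has a reaction energy of 5.4 kcal/mol at B3LYP-D3(BJ)/def2-SVP in the gas phase, in electronic energy, between the minima at the two ends of the path. The same step has a reaction energy of 2.2 kcal/mol at ωB97M-V/def2-TZVP//B3LYP-D3(BJ)/def2-SVP in the gas phase, in electronic energy, between the minima at the two ends of the path.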